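What can be read off the structures as drawn? In the methyl member the alkene `C[C:4](N)=[CH2:2]` meets the hydrazine `N[NH:6][CH3:1]`. C4 of the alkene carries an amino group and a methyl group, and its neighbour C2 is a plain methylene end. In the hydrazine, N6 bears the methyl carbon C1, one hydrogen and a terminal amino group. The hydrogen member uses the same hydrazine with `N[CH:4]=[CH2:2]`, where a hydrogen stands on C4 in place of the methyl group.

Which bonds change? C1-N6 breaks, C1-C2 forms and N6-C4 forms, while C4-C2 drops to a single bond. The products are `[CH3:1][CH2:2][C:4](C)(N)[NH:6]N` and `[CH3:1][CH2:2][CH:4](N)[NH:6]N`. At the saddle point the reacting atoms form a ring of four atoms. The varied group sits directly on C4, an atom that gains a bond.

What would one expect from this one change? The forecaster reasoned that a methyl group on C4 could give some electronic help to a carbon that it pictured as becoming short of electrons. It thought this help would be slight, since the amino group would supply the main share of the donation. The forecaster argued that the incoming N6 would compete for room around C4 with the methyl group, the amino group and the methylene. It also thought the alkene with the additional alkyl group would be stabilised as a reactant and, mistakenly, that it would be a weaker nucleophile, when the electron-donating methyl group in fact makes it a stronger one. Weighing these, the forecaster expected the penalty for the tight space to outweigh the electronic help, so the hydrogen member should have the lower barrier by a clear margin.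

How are the energies counted? For the convention, what follows is electronic energy at B3LYP-D3/TZVP in the gas phase wherever nothing else is named, with each barrier counted from the separate reactants, each as the data set optimised it on its own. The energies are the RGD1 data set's own, at B3LYP-D3/TZVP; the set assigned each saddle point to its reaction with a trained classifier and reports no path followed from any of them at a DFT level; bond orders and charges are ours, at B3LYP-D3(BJ)/def2-SVP on the data set's geometries.

On which member it is: the blind forecast that the hydrogen member would have the lower barrier holds: the barrier in electronic energy at B3LYP-D3/TZVP in the gas phase (above the separate reactants, each as the data set optimised it on its own) for the methyl member, 77.4 kcal/mol, is higher than that for the hydrogen member, 75.9 kcal/mol. As for the size of the gap, the blind forecast of 2.5 kcal/mol for the gap by which the hydrogen member would lie below the other, both barriers taken in electronic energy at B3LYP-D3/TZVP in the gas phase (above the separate reactants, each as the data set optimised it on its own), came out 1.0 kcal/mol too large, which counts as a hit. Set side by side, the barrier in electronic energy at B3LYP-D3/TZVP in the gas phase (above the separate reactants, each as the data set optimised it on its own) of the methyl member lies 1.5 kcal/mol above that of the hydrogen member.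

What does each saddle point look like? For the terms used, the charges are IAO charges and the bond orders are of Wiberg's kind, in the IAO basis, at B3LYP-D3(BJ)/def2-SVP on the data set's geometries. The changed group stands on C4, and the bond to ask about next is N6-C4. In the calculation, N6-C4 is further along than C1-C2 at the transition state of the methyl member, and at the transition state of the methyl member, N6-C4 is further along than C1-N6. Turning to the other alkene, at the transition state of the hydrogen member, C1-C2 is less advanced than N6-C4, and at the transition state of the hydrogen member, C1-N6 is less advanced than N6-C4. On the position of the saddle point, the transition state is late in both members.

What differs on the reacting atoms? For the substituted carbon itself, the charge on C4 at the transition state of the hydrogen member, 0.09 e, is more negative than that at the transition state of the methyl member, 0.23 e. For the remaining quantities, the two members are about the same in the mean share of their change in bond order that the three forming and breaking bonds have made, the charge on C1, the charge on N6, the charge on C2 and the synchronicity, all at the transition state.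

Where does each step come out in energy? The computed result is that the reaction energy in electronic energy at B3LYP-D3/TZVP in the gas phase (between the molecules of the two sides, each as the data set optimised it on its own) for the methyl member, -19.9 kcal/mol, is higher than that for the hydrogen member, -21.9 kcal/mol.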